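`CC(C)(c1ccc([N+](=O)[O-])cc1)[C:3]#[CH:8].Cl[B:2](Cl)[Cl:1]>>CC(C)(c1ccc([N+](=O)[O-])cc1)/[C:3](=[CH:8]/[Cl:1])[B:2](Cl)Cl`

`CC(C)CC(C)(C)[C:3]#[CH:8].Cl[B:2](Cl)[Cl:1]>>CC(C)CC(C)(C)/[C:3](=[CH:8]/[Cl:1])[B:2](Cl)Cl`

The two reactions drawn here belong to one class: read from left to right, each is a haloboration of an alkyne, boron and the halogen adding to one side over four centres.

What stays the same in the 4-nitrophenyl member and the isobutyl member is the working end and the reagent. Each starts from a terminal alkyne and boron trichloride. In each alkyne, C8 is the end carbon of the triple bond and still carries its hydrogen, while C3 is the inner carbon. C3 is bonded to a quaternary carbon that holds two methyl groups.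

The bond changes are also the same in the two reactions. The new bond C3-B2 forms. B2-Cl1 breaks, and C8-Cl1 forms. C3-C8 is a triple bond in the alkyne and a double bond in the product.

One group differs, and it stands on the quaternary carbon beside the two methyl groups. In the 4-nitrophenyl member it is a benzene ring with a nitro group para to the point of attachment. In the isobutyl member it is a methylene linked to a carbon with two methyl groups. The group sits on neither C3 nor C8; its point of attachment is the carbon next to C3.

Each product is a chloroalkene with boron on it. C3 carries B2, which keeps its other two chlorines, and the quaternary carbon. C8 carries Cl1 and the hydrogen. As drawn, B2 and Cl1 lie on the same side of the double bond.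

All barriers here are electronic energies from one level, B3LYP-D3(BJ)/def2-SVP; two barriers that lie 1.0 kcal/mol or less apart count as too close to call; the geometries come from the gas phase for both media; the two barriers have the same kind of zero: the separated molecules.

The 4-nitrophenyl member's barrier stands at 14.8 kcal/mol and the isobutyl member's at 11.7 kcal/mol in the gas phase: the two lie 3.1 kcal/mol apart, and the isobutyl member has the lower barrier.

In a conductor-like polarizable continuum model of toluene one finds a barrier of 12.4 kcal/mol for the 4-nitrophenyl member and of 10.0 kcal/mol for the isobutyl member: the isobutyl member has the lower barrier, by 2.4 kcal/mol.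

Between the gas phase and the conductor-like model of toluene the two barriers move by -2.4 kcal/mol (the 4-nitrophenyl member) and -1.7 kcal/mol (the isobutyl member); taken as the isobutyl member's barrier less the 4-nitrophenyl member's, the gap is -3.1 kcal/mol in the gas phase and -2.4 kcal/mol in the conductor-like model of toluene, a move of 0.7 kcal/mol.

Across 50 counted pairs of 59 reactions in this class, barriers move by 1.9 kcal/mol in the median, gaps by 0.2 kcal/mol, each taken without its sign; in eight of ten pairs the gap moves by 1.0 kcal/mol at most; 34 of the pairs have a gap that is called in the gas phase: in the conductor-like model of toluene the order is kept in 32 of these, turned round in none and too close to call in 2; this pair is one of those counted.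

Where a further pair of the class comes in, carry the gap over from the gas phase to the conductor-like model of toluene unchanged and allow 1.0 kcal/mol, which covers eight cases of ten; a barrier by itself moves by 1.9 kcal/mol in the median, at least twice as far as a gap (0.2 kcal/mol); the 1.0 kcal/mol comes from the spread of the gaps' moves and says nothing of the error of the continuum model.

This pair's own move of the gap, 0.7 kcal/mol, lies within the 1.0 kcal/mol that covers eight cases of ten; the isobutyl member has the lower barrier in the gas phase and in the conductor-like model of toluene alike: the order holds.

How often such an estimate holds was counted on some computed cases of the class; for further cases it may hold less often.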